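Which groups sit on or next to the reacting atoms in `CCC(=O)[N-:7][N+:3](C)=[CH2:1].CC(=O)[C:2]#[CH:8]>>CCC(=O)[N:7]1[N:3](C)[CH2:1][C:2](C(C)=O)=[CH:8]1`?

The step drawn here, read from left to right, is a 1,3-dipolar cycloaddition of an azomethine imine to an alkyne.

What are the two molecules on the left? The azomethine imine has a chain of three atoms. At one end, N7 carries a propanoyl group, bonded through its carbonyl carbon, and a formal negative charge. In the middle, N3 carries a methyl group and a formal positive charge. At the other end stands C1, a methylene carbon double-bonded to N3. The alkyne has a triple bond between C2 and C8: C2 carries an acetyl group, and C8 carries one hydrogen.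

Which bonds differ on the right? C1-C2 forms and N7-C8 forms; no bond breaks. C1-N3 drops to a single bond. C2-C8, triple on the left, stands as a double bond on the right.

What is the molecule on the right? It is one molecule, with no formal charge, and it holds a five-membered ring with two adjacent nitrogens. In this ring, C1 is a methylene carbon and C8 keeps its one hydrogen.

Both levels are run on one set of geometries, from B3LYP-D3(BJ)/def2-SVP; all energies are electronic energies in the gas phase; reaction energies are differences between the separate, relaxed molecules of the two sides. For this step the calculation gives a reaction energy of -69.0 kcal/mol at M06-2X/def2-TZVP and of -71.3 kcal/mol at ωB97M-V/def2-TZVP: a shift of -2.3 kcal/mol. Within the class, over 448 counted steps, the shift has its median at -3.5 kcal/mol; -4.1 kcal/mol to -2.6 kcal/mol holds eight of ten; this step is among those counted and lies over that span. Given a further step of the class, take 3.5 kcal/mol off its reaction energy at M06-2X/def2-TZVP to estimate the one at ωB97M-V/def2-TZVP, allowing 0.9 kcal/mol, that span's farthest reach from its median; the margin tells how well the one level can stand in for the other in this class, not how accurate either is. This step by the rule: -69.0 kcal/mol less 3.5 kcal/mol comes to -72.5 kcal/mol; at ωB97M-V/def2-TZVP the calculation gives -71.3 kcal/mol; the two values lie 1.2 kcal/mol apart, outside the margin; the rule aside, 2.3 kcal/mol separates the value at M06-2X/def2-TZVP from the value at ωB97M-V/def2-TZVP.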